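How far apart do the two calculated barriers of this step lie, and what should I allow for on a next step of its class?

Start with the groups at the reacting atoms in the reaction as drawn: `C[c:6]1[n:3][n:2][cH:1][n:11][n:5]1.CS/[CH:10]=[CH:9]/C>>CS[C@@H:10]1[C@@:6]2(C)[N:3]=[N:2][C@H:1]([N:11]=[N:5]2)[C@H:9]1C`. As drawn, from left to right, this step is a Diels-Alder reaction of an azine with an alkene.

The azine is a six-membered ring of four nitrogen atoms and two carbon atoms. Its nitrogens form two adjacent pairs, N3-N2 and N5-N11, and its two carbons stand opposite each other. C6 bears a methyl group and has N3 and N5 as ring neighbours. C1 bears a hydrogen and has N2 and N11 as ring neighbours.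

The alkene has its double bond between C10 and C9. C10 carries one hydrogen and a sulfur atom, and that sulfur bears a methyl group. C9 carries one hydrogen and a methyl group. The sulfur and the methyl group on C9 stand on opposite sides of the double bond, as drawn.

Now the changes. Two bonds form: C6-C10 joins the ring carbon with the methyl group to the alkene carbon with the sulfur, and C1-C9 joins the ring carbon with the hydrogen to the alkene carbon with the methyl group. C10-C9 drops to a single bond. In the ring, C6-N3, C6-N5, N2-C1 and N11-C1 each drop to a single bond, while N3-N2 and N5-N11 each rise to a double bond.

The product is bicyclic: C6 and C1 are bridgeheads, linked by three bridges of two atoms each, N3-N2, N5-N11 and C10-C9. C6 still bears its methyl group and C1 its hydrogen, and C10 still carries the sulfur.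

Counted from the separated molecules: electronic energies, gas phase, geometries from B3LYP-D3(BJ)/def2-SVP throughout. This step's barrier is 9.5 kcal/mol at B3LYP-D3(BJ)/def2-SVP and 14.1 kcal/mol at B3LYP-D3(BJ)/def2-TZVP: it moves by +4.6 kcal/mol. Its class, 221 steps computed alike, has a median of +4.3 kcal/mol for that change, with eight of ten from +3.6 kcal/mol to +5.5 kcal/mol: this step lies inside that span. In eight of ten or more of these steps the class's median, added to the barrier at B3LYP-D3(BJ)/def2-SVP, gave the barrier at B3LYP-D3(BJ)/def2-TZVP to within 1.2 kcal/mol: on a next step of the class computed alike allow for that much. Held against this step: the sum, 13.8 kcal/mol, lies 0.3 kcal/mol from the barrier at B3LYP-D3(BJ)/def2-TZVP, 14.1 kcal/mol: inside the allowance.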